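Start with the neighbours of the two reacting carbons in `CC(C)C[C:7]1=[CH:6][CH2:10][CH:5]=[C:1](C)[CH2:8]1>>CC(C)C[c:7]1[cH:6][cH:10][cH:5][c:1](C)[cH:8]1.[H][H]`: C8 stands between C1, which bears the methyl group, and C7, which bears the isobutyl group, while C10 stands between C5 and C6, each of which bears one hydrogen. As drawn, from left to right, this step is a loss of dihydrogen from a cyclohexa-1,4-diene to an arene. You can see that C10 and C8 lie opposite each other in the six-membered ring, and that each is a methylene carbon with two hydrogens. Where are the double bonds of the reactant? They are C5-C1 and C7-C6. Which bonds to hydrogen change? H10-C10 and C8-H8 break, and the two hydrogens they release are joined by the new bond H10-H8. What is new in the product? An arene ring, in which C10-C5, C10-C6, C1-C8 and C8-C7 gain double-bond character, C5-C1 and C7-C6 are ring bonds of the arene, and C10 and C8 each bear one hydrogen. Both barriers are electronic energies in the gas phase, counted from the reactant at its lowest located minimum, on geometries from B3LYP-D3(BJ)/def2-SVP. 46.6 kcal/mol at B3LYP-D3(BJ)/def2-SVP, 50.3 kcal/mol at ωB97M-V/def2-TZVP: this step's barrier moves by +3.7 kcal/mol between the two. For that change the class's median is +3.6 kcal/mol over 100 steps computed alike; eight of ten lie between +3.2 kcal/mol and +4.0 kcal/mol; this step lies inside that span. What carries over to a next step computed alike is the barrier at B3LYP-D3(BJ)/def2-SVP plus the class's median, with an allowance of 0.4 kcal/mol, as an estimate of the barrier at ωB97M-V/def2-TZVP: eight of ten or more of the counted steps lay inside. Left as it stands, this step's 46.6 kcal/mol at B3LYP-D3(BJ)/def2-SVP lies 3.7 kcal/mol from its barrier at ωB97M-V/def2-TZVP; the class's median added gives a sum of 50.2 kcal/mol, 0.1 kcal/mol away: within the allowance. This step is one of the 100 steps counted.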